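The question is this: for `CC(C)/[CH:7]=[S+:1]/[O-:8].COC(=O)[CH:9]=[CH2:2]>>COC(=O)[C@@H:9]1[O:8][S:1][C@@H:7](C(C)C)[CH2:2]1`, which bonds change, and how high is the barrier of the step?

Two bonds have to be made, C7-C2 and O8-C9. Two double bonds as drawn are involved as well: C7-S1 drops to a single bond, and C2-C9 drops to a single bond. No bond breaks outright, and every pair of atoms joined in the reactants stays joined in the product. S1-O8 is drawn as a single bond on both sides of the arrow, so the drawing shows no change there.

The first partner, the sulfine `CC(C)/[CH:7]=[S+:1]/[O-:8]`, has C7 carrying an isopropyl group and one hydrogen. C7 is doubly bonded to S1, and S1 is singly bonded to O8. As drawn, S1 bears a formal positive charge and O8 a formal negative one. The three atoms C7, S1 and O8 make a chain, and its two ends, C7 and O8, are the atoms that take up new bonds. The second partner, methyl acrylate `[CH2:2]=[CH:9]C(=O)OC`, has C9 carrying the ester group and one hydrogen, while C2 is the terminal methylene carbon of the double bond. Each end of that double bond meets one end of the chain: the methylene carbon C2 bonds to C7, and C9, the carbon with the ester group, bonds to O8.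

The product `COC(=O)[C@H:9]1[CH2:2][C@H:7](C(C)C)[S:1][O:8]1` is a saturated ring of five atoms, read around as S1, O8, C9, C2, C7 and back to S1. It holds one sulfur, one oxygen and three carbons. No formal charge remains on S1 or O8, and S1 ends with two bonds, to O8 and C7. C7 and C9 are stereocentres as drawn, with the methylene carbon C2 between them.

Both new bonds belong to the same step, which has one transition state. There the five reacting atoms form a ring of five atoms, and the shape is exo, with the ester carbonyl group s-cis to the reacting C2-C9 double bond.

No structure was relaxed in a solvent: each number there rests on single points at the gas-phase geometries and is set against the gas phase; energies are electronic, at B3LYP-D3(BJ)/def2-SVP, the barrier counted from the complex of the two partners; 0.5 kcal/mol or less counts as about the same. In the calculation, the step has a barrier of 14.4 kcal/mol in the gas phase. For acetonitrile, the conductor-like model lowers the barrier by 0.4 kcal/mol; SMD lowers it by 1.0 kcal/mol: the first counts as about the same as in the gas phase. For toluene, the conductor-like model lowers the barrier by 0.2 kcal/mol; SMD lowers it by 0.6 kcal/mol: the first counts as about the same as in the gas phase. Acetonitrile and toluene leave the barrier about where the other does, 0.2 kcal/mol apart, both in the conductor-like model. The charges are IAO charges. The labelled atoms are S1 and O8 of the sulfine, C7 with its isopropyl group, and C2 and C9 of the acrylate double bond; at them C7-C2 forms, O8-C9 forms, C7-S1 drops to a single bond and C2-C9 drops to a single bond. The labelled atoms bear 0.44 e less charge, whatever its sign, at the transition state than at the reactant end of the path. Of every 100 steps computed alike whose labelled atoms bear over 0.10 e less charge, signs aside, at the transition state, acetonitrile in the conductor-like model lowers the barrier in 31, leaves it about the same in 35 and raises it in 34: this step is one of the 35 with about the same barrier; in SMD acetonitrile lowers this step's barrier. The def2-SVP basis is too small for the bonds of oxidised sulfur. On the same geometries the more reliable ωB97M-V/def2-TZVP gives this step a gas-phase barrier of 22.4 kcal/mol.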